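`COC(C[C:4](C)([CH3:6])[N+:2](=[O:1])[O-:9])OC`

Notes to self: C4 carries the nitro group (N2 with O1 and O9), a methylene link to the carbon with two methoxy groups, and two methyl groups, one of which is C6; as drawn, `COC(C[C:4](C)([CH3:6])[N+:2](=[O:1])[O-:9])OC>>COC(C[C:4](C)=[CH2:6])OC.[N:2](=[O:1])[OH:9]`. As drawn, from left to right, this step is a five-centre loss of nitrous acid from a nitroalkane.

The left side is one molecule, the nitroalkane `COC(C[C:4](C)([CH3:6])[N+:2](=[O:1])[O-:9])OC`. The right side is two molecules, the alkene `[CH2:6]=[C:4](C)CC(OC)OC` and nitrous acid `[O:1]=[N:2][OH:9]`. In the nitro group as drawn, N2 has the formal plus charge, O9 has the formal minus charge, and O1 is double-bonded to N2. C4 holds four carbon or nitrogen partners and no hydrogen. C6 is a methyl carbon with three hydrogens, H6 among them. On the product side, H6-O9 is the new bond, as H6 passes from C6 to O9. C6-H6 is gone, and C4-N2 is gone too. C6-C4 rises to a double bond, with C6 as the methylene end of the alkene. In nitrous acid, N2 is neutral, with a double bond to O1 and a single bond to O9, and O9 carries the former H6 and no formal charge.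

Each reaction energy is taken between the separate, relaxed molecules of the two sides; the geometries come from B3LYP-D3(BJ)/def2-SVP and stay the same at both levels; the energies are electronic, in the gas phase. At B3LYP-D3(BJ)/def2-SVP this step's reaction energy is 30.0 kcal/mol; at B3LYP-D3(BJ)/def2-TZVP it is 22.1 kcal/mol; that is a shift of -7.9 kcal/mol. Among the 94 steps counted for this class, the same change of level shifts the reaction energy by -6.4 kcal/mol in the median, by -7.4 kcal/mol to -5.5 kcal/mol in eight of ten; not among those counted, this step lies under that span. On a further step of the class, take 6.4 kcal/mol off its reaction energy at B3LYP-D3(BJ)/def2-SVP to estimate the one at B3LYP-D3(BJ)/def2-TZVP; 1.0 kcal/mol is the margin (how far that span reaches from its median); that margin is on the change of level alone. Worked on this step, 30.0 kcal/mol less 6.4 kcal/mol makes 23.6 kcal/mol; at B3LYP-D3(BJ)/def2-TZVP the calculation gives 22.1 kcal/mol; the two values lie 1.5 kcal/mol apart, outside the margin; the rule aside, 7.9 kcal/mol separates the value at B3LYP-D3(BJ)/def2-SVP from the value at B3LYP-D3(BJ)/def2-TZVP.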